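`C[C:2]#[N+:8][CH2-:6].C1C[CH:9]=[CH:5]O1`

Note to self: start from the drawing. One partner is a short open chain. C2 carries a methyl group and a triple bond to N8, N8 has the formal plus charge, and C6 is a methylene end with the formal minus charge. The other partner is a five-membered ring holding one oxygen. C5 sits next to the ring oxygen, C9 sits next to a ring methylene, and C5 and C9 share the double bond.

The step as drawn: `C[C:2]#[N+:8][CH2-:6].C1C[CH:9]=[CH:5]O1>>C[C:2]1=[N:8][CH2:6][C@@H:9]2CCO[C@H:5]12`.

The step drawn here, read from left to right, is a 1,3-dipolar cycloaddition of a nitrile ylide to an alkene.

C2-C5 forms and C6-C9 forms, while C5-C9 drops to a single bond and C2-N8 drops to a double bond. The product has two five-membered rings sharing one bond.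

What should the climb cost? The forecaster pictured the dipole as high in energy. It reasoned that bending the dipole toward the ring would be cheap. The forecaster expected a poor frontier orbital match between an electron-rich alkene and a nucleophilic dipole. It thought the methyl group on C2 would nudge the barrier up. The forecaster concluded that the barrier would sit slightly above that of a simple terminal alkene.

At the product end, the forecaster reasoned that two new sigma bonds would replace two pi bonds, and that the charge separation of the dipole would be quenched. It expected the fused product to trim the energy release slightly.

For everything below, the level is ωB97M-V/def2-TZVP//B3LYP-D3(BJ)/def2-SVP in the gas phase, the energies are given in electronic energy and a barrier is counted from the separated molecules, unless something else is named. Here the calculation gives a barrier that comes to 8.6 kcal/mol in electronic energy above the separated molecules at ωB97M-V/def2-TZVP//B3LYP-D3(BJ)/def2-SVP in the gas phase. The blind forecast of 11.0 kcal/mol for the barrier in electronic energy above the separated molecules at ωB97M-V/def2-TZVP//B3LYP-D3(BJ)/def2-SVP in the gas phase turned out 2.4 kcal/mol too high.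

The same saddle point has other barriers too, one for each kind of energy. Zero-point energy is the vibrational energy that a molecule keeps even in its lowest state, and the bare electronic energy leaves it out. With that term included, the step shows a barrier that comes to 9.6 kcal/mol in electronic energy with zero-point energy above the separated molecules at ωB97M-V/def2-TZVP//B3LYP-D3(BJ)/def2-SVP in the gas phase. Enthalpy is the next stop, with a barrier that comes to 9.0 kcal/mol in enthalpy above the separated molecules at ωB97M-V/def2-TZVP//B3LYP-D3(BJ)/def2-SVP in the gas phase. Free energy brings a barrier that comes to 21.7 kcal/mol in free energy (harmonic, 1 atm) above the separated molecules at ωB97M-V/def2-TZVP//B3LYP-D3(BJ)/def2-SVP in the gas phase. Giving the low modes their own treatment yields a barrier that comes to 22.1 kcal/mol in free energy (low modes after Grimme, 1 atm) above the separated molecules at ωB97M-V/def2-TZVP//B3LYP-D3(BJ)/def2-SVP in the gas phase. The standard state is the last switch, and harmonic modes there give a barrier that comes to 19.8 kcal/mol in free energy (harmonic, 1 M) above the separated molecules at ωB97M-V/def2-TZVP//B3LYP-D3(BJ)/def2-SVP in the gas phase. The figure to keep for the low modes after Grimme is a barrier that comes to 20.2 kcal/mol in free energy (low modes after Grimme, 1 M) above the separated molecules at ωB97M-V/def2-TZVP//B3LYP-D3(BJ)/def2-SVP in the gas phase.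

Now the level of theory, on unchanged geometries. With the saddle point and the minima on both sides kept as optimised at B3LYP-D3(BJ)/def2-SVP, the barrier in electronic energy above the separated molecules in the gas phase comes to 5.5 kcal/mol at B3LYP-D3(BJ)/def2-SVP, 7.6 kcal/mol at B3LYP-D3(BJ)/def2-TZVP, 6.2 kcal/mol at PBE0-D3(BJ)/def2-TZVP, 8.4 kcal/mol at ωB97X-D/6-311+G(d,p) and 8.6 kcal/mol at ωB97M-V/def2-TZVP. Next, the shifts. Going from B3LYP-D3(BJ)/def2-SVP to B3LYP-D3(BJ)/def2-TZVP//B3LYP-D3(BJ)/def2-SVP, in electronic energy in the gas phase, raises the barrier, counted from the separated molecules, by 2.1 kcal/mol. In the same way, going from B3LYP-D3(BJ)/def2-SVP to PBE0-D3(BJ)/def2-TZVP//B3LYP-D3(BJ)/def2-SVP, in electronic energy in the gas phase, moves the barrier, counted from the separated molecules, by 0.7 kcal/mol: the two values count as about the same. Likewise, going from B3LYP-D3(BJ)/def2-SVP to ωB97X-D/6-311+G(d,p)//B3LYP-D3(BJ)/def2-SVP, in electronic energy in the gas phase, raises the barrier, counted from the separated molecules, by 2.9 kcal/mol.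

Last, where the step leads. The path ends with a reaction energy that comes to -74.0 kcal/mol in electronic energy between the minima at the two ends of the path at ωB97M-V/def2-TZVP//B3LYP-D3(BJ)/def2-SVP in the gas phase. The geometry's own level has a reaction energy that comes to -65.4 kcal/mol in electronic energy between the minima at the two ends of the path at B3LYP-D3(BJ)/def2-SVP in the gas phase. The two sides give a reaction energy that comes to -78.1 kcal/mol in electronic energy between the separate, relaxed molecules of the two sides at ωB97M-V/def2-TZVP//B3LYP-D3(BJ)/def2-SVP in the gas phase. The blind forecast of -56.0 kcal/mol for the reaction energy in electronic energy between the separate, relaxed molecules of the two sides at ωB97M-V/def2-TZVP//B3LYP-D3(BJ)/def2-SVP in the gas phase turned out 22.1 kcal/mol too high.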